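`[CH2:7]=[N+:8]=[N-:1].C[C:9](C=O)=[CH2:6]>>C[C:9]1(C=O)[CH2:7][N:8]=[N:1][CH2:6]1`

`[CH2:7]=[N+:8]=[N-:1].C[C:9]([N+](=O)[O-])=[CH2:6]>>C[C:9]1([N+](=O)[O-])[CH2:7][N:8]=[N:1][CH2:6]1`

Taken from left to right as drawn, each of the two reactions is a 1,3-dipolar cycloaddition of a diazo compound to an alkene.

Same in both members: the left-hand side is diazomethane, with C7 as its carbon, N8 in the middle and N1 at the end, plus an alkene whose double bond runs between C6, a methylene end, and C9, which also carries a methyl group. The right-hand side is one molecule in each case, a ring of five atoms running C9, C7, N8, N1, C6 and back to C9. Two bonds form: C7-C9 and N1-C6. No link between two atoms is lost. C7-N8 drops to a single bond, and so does C9-C6. The formal charges on N8 and N1 are absent on the right-hand side. The one change between the members is the group on C9: the formyl member has a formyl group there, the nitro member a nitro group. On both sides of each reaction that group sits directly on C9, an atom whose bonds change; on the right-hand side C9 is the ring carbon bearing it and the methyl group.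

The four numbers rest on the structures optimised at B3LYP-D3(BJ)/def2-SVP; what is compared throughout is the electronic reaction energy in the gas phase; a reaction energy is, for both members, the difference between the separate, relaxed molecules of the two sides, left-hand side subtracted from right-hand side; reaction energies are ranked with their signs, the more negative being the lower, and not ranked at 1.0 kcal/mol or less apart.

At M06-2X/def2-TZVP the reaction energy of the formyl member is -31.4 kcal/mol and that of the nitro member -34.8 kcal/mol; the nitro member's reaction energy is the lower of the two, by 3.4 kcal/mol.

For the reaction energy at ωB97M-V/def2-TZVP the calculation returns -34.7 kcal/mol for the formyl member and -38.3 kcal/mol for the nitro member, so that the nitro member lies 3.6 kcal/mol lower.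

The nitro member's reaction energy less the formyl member's equals the energy of an exchange on paper, in which the nitro member's reaction runs forwards and the formyl member's backwards.

Putting ωB97M-V/def2-TZVP in place of M06-2X/def2-TZVP shifts the formyl member's reaction energy by -3.3 kcal/mol and the nitro member's by -3.5 kcal/mol: the difference goes from -3.4 kcal/mol to -3.6 kcal/mol, a change of 0.2 kcal/mol.

From 154 reactions of this class 134 pairs were formed and counted: 0.2 kcal/mol is the median size of a difference's change, 3.7 kcal/mol that of a reaction energy's shift; in eight pairs out of ten the change is 0.4 kcal/mol or less; for the 87 pairs that can be ranked at M06-2X/def2-TZVP, the ranking at ωB97M-V/def2-TZVP is the same in 82, reversed in none and too close to call in 5; this pair was itself counted for the class.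

For one more pair from the class, the difference at ωB97M-V/def2-TZVP can be put equal to the one at M06-2X/def2-TZVP, a rule that is off by 0.4 kcal/mol or less eight times out of ten; in 82 of the 87 ranked pairs the lower member stays the same; for a single reaction energy the median shift is 3.7 kcal/mol: at least twice a difference's 0.2 kcal/mol; the counts compare one setting with the other and give no verdict on either level.

The rule, applied to this pair, misses by 0.2 kcal/mol, within the 0.4 kcal/mol allowed; at M06-2X/def2-TZVP as at ωB97M-V/def2-TZVP, the lower reaction energy belongs to the nitro member.

How often such an estimate holds was counted on some computed cases of the class; for further cases it may hold less often.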